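`FC(F)[C:2]1=[C:6](c2ccccc2)[C@@H:7]2CC[C@H:4]1[C:9]2=[O:3]`

A: The drawn reactant is a cyclic ketone. Its carbonyl carbon C9 carries O3 and spans C4 and C7, each of which bears one hydrogen. Next to C7 stands C6 with the phenyl group; next to C4 stands C2 with the difluoromethyl group. C2 and C6 share a double bond, and a chain of two methylene groups links C4 to C7.

B: And what does the step make of that skeleton?

A: As drawn: `FC(F)[C:2]1=[C:6](c2ccccc2)[C@@H:7]2CC[C@H:4]1[C:9]2=[O:3]>>[O+:3]#[C-:9].FC(F)[C:2]1=[CH:4]CC[CH:7]=[C:6]1c1ccccc1`

B: Then C7-C9 and C4-C9 break, and C9 leaves with O3 as carbon monoxide.

A: Yes. C7-C6 rises to a double bond, C2-C4 rises to a double bond, C9-O3 rises to a triple bond, and C6-C2 drops to a single bond. The diene runs C4, C2, C6, C7, with both substituents on its inner carbons, C2 and C6.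

B: The step drawn here, read from left to right, is a cheletropic loss of carbon monoxide from a cyclic ketone to a diene. Where do the structures come from?

A: The saddle point and the minima on both sides were optimised at B3LYP-D3(BJ)/def2-SVP in the gas phase. Every other level is a single point on those structures.

B: So two questions are open. How high is the barrier at each level, and how far apart do the numbers lie?

A: Unless something else is named, an energy here is an electronic energy at B3LYP-D3(BJ)/def2-SVP in the gas phase, and a barrier is counted from the reactant at its lowest located minimum. For the step as drawn, the calculation arrives at a barrier in electronic energy above the reactant at its lowest located minimum at B3LYP-D3(BJ)/def2-SVP in the gas phase that comes to 35.8 kcal/mol.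

B: Take the single point that keeps the functional and changes the basis set.

A: That one returns a barrier in electronic energy above the reactant at its lowest located minimum at B3LYP-D3(BJ)/6-31G(d)//B3LYP-D3(BJ)/def2-SVP in the gas phase that comes to 34.4 kcal/mol.

B: Now the two levels that share a basis set.

A: The pair opens with a barrier in electronic energy above the reactant at its lowest located minimum at M06-2X/6-311+G(d,p)//B3LYP-D3(BJ)/def2-SVP in the gas phase that comes to 35.8 kcal/mol. Its partner delivers a barrier in electronic energy above the reactant at its lowest located minimum at ωB97X-D/6-311+G(d,p)//B3LYP-D3(BJ)/def2-SVP in the gas phase that comes to 41.2 kcal/mol.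

B: And the remaining level, with a basis set of its own?

A: On those same geometries it yields a barrier in electronic energy above the reactant at its lowest located minimum at ωB97M-V/def2-TZVP//B3LYP-D3(BJ)/def2-SVP in the gas phase that comes to 38.7 kcal/mol.

B: Now the reaction energies, in the same order of levels.

A: The step starts from a reaction energy of 14.2 kcal/mol in electronic energy between the separate, relaxed molecules of the two sides at B3LYP-D3(BJ)/def2-SVP in the gas phase. Next comes a reaction energy of 14.3 kcal/mol in electronic energy between the separate, relaxed molecules of the two sides at B3LYP-D3(BJ)/6-31G(d)//B3LYP-D3(BJ)/def2-SVP in the gas phase. Then stands a reaction energy of 8.8 kcal/mol in electronic energy between the separate, relaxed molecules of the two sides at M06-2X/6-311+G(d,p)//B3LYP-D3(BJ)/def2-SVP in the gas phase. Beside it stands a reaction energy of 13.8 kcal/mol in electronic energy between the separate, relaxed molecules of the two sides at ωB97X-D/6-311+G(d,p)//B3LYP-D3(BJ)/def2-SVP in the gas phase. The series closes with a reaction energy of 10.4 kcal/mol in electronic energy between the separate, relaxed molecules of the two sides at ωB97M-V/def2-TZVP//B3LYP-D3(BJ)/def2-SVP in the gas phase.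

B: Back to the barrier. Set each single point against the level of the geometry, starting with the change of basis set.

A: Going from B3LYP-D3(BJ)/def2-SVP to B3LYP-D3(BJ)/6-31G(d)//B3LYP-D3(BJ)/def2-SVP, in electronic energy in the gas phase, lowers the barrier, counted from the reactant at its lowest located minimum, by 1.4 kcal/mol.

B: And the pair?

A: Going from B3LYP-D3(BJ)/def2-SVP to M06-2X/6-311+G(d,p)//B3LYP-D3(BJ)/def2-SVP, in electronic energy in the gas phase, moves the barrier, counted from the reactant at its lowest located minimum, by 0.0 kcal/mol, which counts as about the same. Going from B3LYP-D3(BJ)/def2-SVP to ωB97X-D/6-311+G(d,p)//B3LYP-D3(BJ)/def2-SVP, in electronic energy in the gas phase, raises the barrier, counted from the reactant at its lowest located minimum, by 5.4 kcal/mol.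

B: And the remaining level?

A: Going from B3LYP-D3(BJ)/def2-SVP to ωB97M-V/def2-TZVP//B3LYP-D3(BJ)/def2-SVP, in electronic energy in the gas phase, raises the barrier, counted from the reactant at its lowest located minimum, by 2.9 kcal/mol.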